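`CC[C:4](C(=O)OC)=[N+:1]=[N-:8].FC(F)(F)[C:7]#[CH:5]`

Bonds to keep straight for this one: C4-C7 forms and N8-C5 forms. Those are the only two new bonds, and as drawn nothing breaks outright. The whole step is `CC[C:4](C(=O)OC)=[N+:1]=[N-:8].FC(F)(F)[C:7]#[CH:5]>>CC[C@:4]1(C(=O)OC)[N:1]=[N:8][CH:5]=[C:7]1C(F)(F)F`.

The partners are `CC[C:4](C(=O)OC)=[N+:1]=[N-:8]` and `FC(F)(F)[C:7]#[CH:5]`. In the diazo compound, C4 carries an ethyl group and a methyl ester group and is double-bonded to N1, which bears the formal plus charge; N8 at the end bears the formal minus. In the alkyne, C7 carries the trifluoromethyl group and C5 is the end with the hydrogen. C4 joins C7 and N8 joins C5, so a ring closes. In the drawn structures C4-N1 drops to a single bond, and the triple bond C7-C5 is drawn double in `CC[C@:4]1(C(=O)OC)[N:1]=[N:8][CH:5]=[C:7]1C(F)(F)F`. C4 ends up with four different neighbours in the product, a stereocentre. At the saddle point the reacting atoms C4, N1, N8, C5 and C7 form a ring of five atoms, and the ester carbonyl group is turned s-trans to the reacting C4-N1 double bond.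

Note to self on how the numbers were made. The saddle point and the minima on both sides were optimised at B3LYP-D3(BJ)/def2-SVP in the gas phase. The other two levels are single points on those structures.

Questions to carry along: how high is the barrier at the geometry's own level? What does each of the other two levels do to it, which way and by how much?

Convention before any energy: barriers are counted from the separated molecules; unless something else is named they are given in electronic energy, in the gas phase, at B3LYP-D3(BJ)/def2-SVP.

Shifts come ahead of the absolute values, taking the two single-point levels one basis set after the other. According to the calculation, going from B3LYP-D3(BJ)/def2-SVP to M06-2X/6-31G(d)//B3LYP-D3(BJ)/def2-SVP, in electronic energy in the gas phase, raises the barrier, counted from the separated molecules, by 1.9 kcal/mol. For the second of them, going from B3LYP-D3(BJ)/def2-SVP to M06-2X/def2-TZVP//B3LYP-D3(BJ)/def2-SVP, in electronic energy in the gas phase, raises the barrier, counted from the separated molecules, by 6.9 kcal/mol.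

Now the barriers themselves, same order of levels: keeping the structures of the saddle point and of the minima on both sides as B3LYP-D3(BJ)/def2-SVP gave them, the barrier in electronic energy above the separated molecules in the gas phase is 8.5 kcal/mol at B3LYP-D3(BJ)/def2-SVP, 10.4 kcal/mol at M06-2X/6-31G(d) and 15.3 kcal/mol at M06-2X/def2-TZVP.

The reaction energies get their own paragraph. At the geometry's own level the computed result is a -51.6 kcal/mol reaction energy in electronic energy between the separate, relaxed molecules of the two sides at B3LYP-D3(BJ)/def2-SVP in the gas phase. The next level in the order has a -56.9 kcal/mol reaction energy in electronic energy between the separate, relaxed molecules of the two sides at M06-2X/6-31G(d)//B3LYP-D3(BJ)/def2-SVP in the gas phase. The third one comes out with a -47.5 kcal/mol reaction energy in electronic energy between the separate, relaxed molecules of the two sides at M06-2X/def2-TZVP//B3LYP-D3(BJ)/def2-SVP in the gas phase.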